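`COC[NH2+:9][BH3-:4].FC(F)(F)[C:2](C1CC1)=[O:5]`

The amine borane carries a methoxymethyl group on nitrogen N9, and N9 also bears H9 and a further hydrogen, with a formal positive charge. Boron B4, bonded to N9, bears H4 and two further hydrogens, with a formal negative charge. The ketone has its carbonyl carbon C2 flanked by a trifluoromethyl group and a cyclopropyl group, and O5 is the carbonyl oxygen. The reaction as drawn is `COC[NH2+:9][BH3-:4].FC(F)(F)[C:2](C1CC1)=[O:5]>>COC[NH:9][BH2:4].FC(F)(F)[C@H:2](C1CC1)[OH:5]`. As drawn, from left to right, this step is a transfer of two hydrogens from an amine borane to a carbonyl group.

Read from the drawing, H9 passes from N9 to O5 and H4 passes from B4 to C2. H9-O5 and H4-C2 form, H9-N9 and B4-H4 break, and C2-O5 drops to a single bond. The two hydrogens thus start on the neighbouring atoms N9 and B4 and end on the neighbouring atoms O5 and C2. On the product side the formal charges are gone, N9 keeps its methoxymethyl group, and C2 is a stereocentre bearing the trifluoromethyl group, the cyclopropyl group, the former H4 and the oxygen O5.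

Unless something else is named, barriers are counted from the complex of the two partners and given in electronic energy, in the gas phase, at B3LYP-D3(BJ)/def2-SVP. By bond order is meant the Wiberg bond order in the IAO basis. On the path the atoms to watch are H9, which has N9 as its bonded partner and O5 as its goal, and H4, which has B4 as its bonded partner and C2 as its goal. 26% of the way along the stretch of the path in which the bonds change, the electronic energy at B3LYP-D3(BJ)/def2-SVP in the gas phase lies 5.1 kcal/mol above the complex of the two partners; H9-O5 measures 1.63 Å (bond order 0.12), H4-C2 measures 1.78 Å (0.14), H9-N9 measures 1.05 Å (0.77), B4-H4 measures 1.25 Å (0.79).

Where does the transition state lie? 44% of the stretch of the path in which the bonds change lies before the transition state. How far have the four forming and breaking bonds come there? Early or late is judged here by the bond orders: on average the four forming and breaking bonds have come 33% of their way at the transition state (early under 40%, late over 60%), which makes it early; the place on the way, in per cent of the stretch, is a second measure. The climb to this transition state comes out as a barrier that comes to 6.5 kcal/mol above the complex of the two partners, in electronic energy at B3LYP-D3(BJ)/def2-SVP in the gas phase. Beside it stands a barrier that comes to 9.9 kcal/mol above the complex of the two partners, in electronic energy at ωB97M-V/def2-TZVP//B3LYP-D3(BJ)/def2-SVP in the gas phase.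

Do H9-O5 and H9-N9 change together or one after the other? Along the path H9-O5 and H9-N9 change together. H9-O5 has made half of its change by 51% of the stretch of the path in which the bonds change, and H9-N9 has made half of its change by 52% of that stretch. Where do the two bonds at H4 pass the same mark? H4-C2 has made half of its change by 47% of that stretch, and B4-H4 has made half of its change by 46% of that stretch. At the transition state, which has come further, H4-C2 or H9-O5? H4-C2 is further along than H9-O5 at the transition state. And B4-H4 beside H9-N9? At the transition state, H9-N9 is less advanced than B4-H4.

The path has a single stage. The atoms to look at next are O5 and C2, the two that receive the hydrogens. 97% of the way along the stretch of the path in which the bonds change, the electronic energy at B3LYP-D3(BJ)/def2-SVP in the gas phase lies 14.8 kcal/mol below the complex of the two partners; H9-O5 measures 0.98 Å (bond order 0.79), H4-C2 measures 1.11 Å (0.85), H9-N9 measures 1.90 Å (0.08), B4-H4 measures 1.88 Å (0.07). The path goes on beyond the point at 97% of that stretch: the energy there is still 6.1 kcal/mol above the minimum at the product end of the path. The calculation gives a reaction energy that comes to -20.9 kcal/mol between the minima at the two ends of the path, in electronic energy at B3LYP-D3(BJ)/def2-SVP in the gas phase.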